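Notes to self on `C/[N:4]=[C:9](\O)[NH:3][C:7](N)=O>>[H]/[N:3]=[C:9](/O)[N:4](C)[C:7](N)=O`. What sits where, as drawn. In the reactant `C/[N:4]=[C:9](\O)[NH:3][C:7](N)=O` the atom C9 carries a hydroxyl group and two nitrogens. N4 is the imine nitrogen and bears a methyl group. N3 is the amine-type nitrogen, bears one hydrogen, and is bonded to the carbonyl carbon C7. C7 itself carries its carbonyl oxygen and an amino group. In the product `[H]/[N:3]=[C:9](/O)[N:4](C)[C:7](N)=O` the same carbamoyl carbon sits on N4, next to the methyl group, and N3 keeps its hydrogen as the imine nitrogen.

Bookkeeping of bonds. C7-N4 forms. N3-C7 breaks. N3-C9 rises to a double bond. C9-N4 drops to a single bond. The reacting atoms N3, C9, N4 and C7 make a ring of four atoms at the transition state.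

What would one guess from the drawing alone? The forecaster reasoned that the lone pair on N4 attacks C7 and that the methylated imine would have to bend a good deal to reach it. It thought that the carbonyl and amino groups on C7 would support the developing tetrahedral character, and that N3 as leaving atom would be supported by its growing double bond to C9. The forecaster judged that a four-membered cyclic arrangement with tight angles should still be costly, so it expected a high barrier. For the geometry, it expected both partial bonds to be long, as for an acyl carbon shared between two nitrogens. The forecaster argued that addition to a carbonyl builds the new bond somewhat before the old one is released, so C7-N4 should be the tighter and further advanced of the two.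

Now the saddle point itself. The geometry has C7-N4 at 1.78 Å and N3-C7 at 1.78 Å at the transition state. For the forming bond, the forecast of 1.80 Å for C7-N4 came out 0.02 Å too long, which counts as a hit. For the breaking bond, the forecast of 1.92 Å for N3-C7 came out 0.14 Å too long, which counts as a hit.

How far has each bond come? A definition is needed here: by bond order is meant the Wiberg bond order in the IAO basis, by charge the IAO charge, at B3LYP-D3(BJ)/def2-SVP on the data set's geometries. The calculation gives a C7-N4 bond order of 0.52 at the transition state and an N3-C7 bond order of 0.52. In terms of share of change, C7-N4 stands at 48% of its change in bond order, and N3-C7 stands at 51% of its change in bond order. On which of the two is further along: the blind forecast that C7-N4 would be further along than N3-C7 at the transition state does not hold: N3-C7 and C7-N4 are about equally far along at the transition state. The two bonds at the hinge atom C9 are worth a look as well, and the calculation gives an N3-C9 bond order of 1.38 at the transition state and a C9-N4 bond order of 1.40. On where the saddle point sits between the two sides: the saddle point is central.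

How is the charge spread over the shared carbon and its two nitrogens? The calculation gives a charge of 0.53 e on C7 at the transition state, with a charge of -0.47 e on N3 and a charge of -0.29 e on N4.

Now the energies. A note on convention: what follows is electronic energy at B3LYP-D3/TZVP in the gas phase wherever nothing else is named, with each barrier counted from the reactant as the data set optimised it on its own. The energies are the RGD1 data set's own, at B3LYP-D3/TZVP; the set assigned the saddle point to this reaction with a trained classifier and reports no path followed from it at a DFT level; bond orders and charges are ours, at B3LYP-D3(BJ)/def2-SVP on the data set's geometries. The calculation gives a barrier of 50.3 kcal/mol in electronic energy at B3LYP-D3/TZVP in the gas phase (above the reactant as the data set optimised it on its own). Against that number, the blind forecast of 38.0 kcal/mol for the barrier in electronic energy at B3LYP-D3/TZVP in the gas phase (above the reactant as the data set optimised it on its own) came out 12.3 kcal/mol too low. How do the two sides compare? The calculation gives a reaction energy of 3.2 kcal/mol in electronic energy at B3LYP-D3/TZVP in the gas phase (between the molecules of the two sides, each as the data set optimised it on its own). For the way back the calculation gives a reverse barrier of 47.1 kcal/mol in electronic energy at B3LYP-D3/TZVP in the gas phase (above the product as the data set optimised it on its own).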